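Let us put on the board what the forecaster has and what it lacks. It has the drawn reactant `C[C:1](C)([CH:6]=O)[CH:8](O)O`, the two drawn products `C[C:1](C)=[C:8](O)O` and `O=[CH2:6]`, and the list of bonds that change. It has no energy, no distance and no bond order from any calculation.

We read the drawing ourselves. C1 bears two methyl groups, the formyl carbon C6 and the carbon C8. C8 bears two hydroxyl groups and the hydrogen H8. Between reactant and products, C8-H8 breaks, C6-H8 forms and C1-C6 breaks. C1-C8 rises to a double bond. The atoms C1, C6, H8 and C8 make up the ring of four at the saddle point.

Now the reasoning from the structures alone. The forecaster reasoned that a ring this tight, handing a hydrogen from one carbon to another while a carbon-carbon bond is given up, should be electronically unfavourable. It therefore expected the barrier to sit among the costly four-centre eliminations. The forecaster argued that the two hydroxyl groups on C8 could support positive character there, so that H8 might leave with hydride-like character. It thought that the departing formyl fragment could carry some anionic or radical-like character on C6. With this help the forecaster expected a value toward the bottom of its range. For the geometry, the forecaster judged the product side to be the costlier one and expected a transition state shifted toward the products. It pictured the formyl fragment as nearly detached from C1 and picking up H8. It expected C8-H8 to be noticeably stretched, and it expected the new C6-H8 contact to be slightly the closer of the two. From that, and from the cleavage it assumed for C1-C6, the forecaster concluded that the transition state should be late.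

The saddle point and the energies are the RGD1 data set's: electronic energies at B3LYP-D3/TZVP in the gas phase, each side as the set optimised it, each molecule on its own. The set assigned the saddle point to this reaction with a trained classifier and reports no path followed from it at a DFT level. Bond orders (Wiberg, IAO basis) and IAO charges are ours, at B3LYP-D3(BJ)/def2-SVP on the set's geometries.

We begin with the hydrogen in the ring. The optimised saddle point has C6-H8 measuring 1.27 Å at the transition state. On this new contact, the forecast of 1.40 Å for C6-H8 came out 0.13 Å too long, which counts as a hit. On the other side of H8 we find C8-H8 measuring 1.72 Å. The forecast of 1.45 Å for C8-H8 came out 0.27 Å too short. The third side of the ring is the carbon-carbon bond to the formyl group, and here the geometry shows C1-C6 measuring 1.65 Å.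

Next we ask how much of each bond is there in terms of bond order. The analysis gives C6-H8 with a bond order of 0.62 and C8-H8 with a bond order of 0.21. For the carbon-carbon bond that breaks it gives C1-C6 with a bond order of 0.77, and for its neighbour C1-C8 with a bond order of 1.02. Expressed as shares: C6-H8 stands at 68% of its change in bond order, and C8-H8 stands at 77% of its change in bond order. Beside these, C1-C6 stands at 19% of its change in bond order. The formyl fragment is thus more firmly attached to C1 than the forecaster pictured. C6-H8 is further along than C1-C6 at the transition state, and at the transition state, C8-H8 is further along than C1-C6. We also note a synchronicity of 0.68 at the transition state. Averaging is the way to place the saddle point as a whole: on average the three forming and breaking bonds stand at 55% of their change in bond order at the transition state. As to where that puts it, the blind forecast that the transition state would be late does not hold: this is a central transition state.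

That leaves the energies. Between the two sides, the data set has a 28.3 kcal/mol reaction energy. For the back reaction there is a 36.2 kcal/mol reverse barrier above the separate products. In the forward direction the calculation finds a 64.5 kcal/mol barrier above the reactant. For this height, the blind forecast of 80.0 kcal/mol for the barrier came out 15.5 kcal/mol too high.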